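`CC(=O)c1ccc(-c2ccc(-[c:5]3[n:1][s:4][c:8](=O)[o:2]3)o2)cc1`

The bonds C5-O2 and S4-C8 are the two that have to be broken in `CC(=O)c1ccc(-c2ccc(-[c:5]3[n:1][s:4][c:8](=O)[o:2]3)o2)cc1>>CC(=O)c1ccc(-c2ccc([C:5]#[N+:1][S-:4])o2)cc1.O=[C:8]=[O:2]`. As drawn, from left to right, this step is a loss of carbon dioxide from a 1,3,4-oxathiazol-2-one to a nitrile sulfide. The reactant is a row of three linked rings with a ketone at one end. A benzene ring carries an acetyl group at one carbon and, at the para carbon, a furan ring, joined through one of the two carbons flanking the furan oxygen. The other flanking carbon of the furan is bonded to C5, which belongs to a five-membered heterocycle. Round that ring the sequence of atoms is C5, N1, S4, C8, O2, and O2 closes back onto C5. The ring therefore holds two carbons, one nitrogen, one sulfur and one oxygen. C5 stands between N1 and O2, and C8 stands between S4 and O2, so O2 links the two ring carbons while N1 and S4 form the other bridge between them. N1, S4 and O2 carry no substituent. Outside the ring, the reacting atoms carry two attachments: the furan carbon on C5 and a carbonyl oxygen on C8. The two bonds to be broken are ring bonds, and they divide the ring into two fragments. One fragment holds C8, O2 and the carbonyl oxygen; the other holds C5, N1 and S4 and stays attached to the furan ring. Carbon dioxide is new: C8-O2 rises to a double bond, and C8 bears two doubly bonded oxygens. In the other product C5-N1 rises to a triple bond, N1 bears a formal positive charge, and S4, now bonded to N1 alone, stands at the end of the chain with a formal negative charge. Both barriers count from the reactant at its lowest located minimum, at B3LYP-D3(BJ)/def2-SVP, with geometries and harmonic frequencies of that level, as an ideal gas at 298.15 K and 1 atm; in this class one molecule passes through the saddle point. From electronic to Gibbs free energy a barrier adds three changes: zero-point energy, thermal enthalpy, and entropy times minus the temperature. In electronic energy 35.3 kcal/mol, in free energy 31.6 kcal/mol: this reaction's correction comes to -3.7 kcal/mol. One molecule keeps its translation and nearly all its rotation: the entropy term alone comes to -2.1 kcal/mol. Four in five of 197 counted reactions of the class show a correction from -4.0 kcal/mol to -2.9 kcal/mol, median -3.4 kcal/mol; here it lies inside that range. A margin of 0.6 kcal/mol around the electronic barrier less 3.4 kcal/mol took in at least four in five of these reactions: keep it for a further reaction. Here: 35.3 kcal/mol less 3.4 kcal/mol leaves 31.9 kcal/mol, against 31.6 kcal/mol computed: 0.3 kcal/mol apart, inside the margin. On the same geometries the more reliable ωB97M-V/def2-TZVP gives this step an electronic barrier of 43.7 kcal/mol.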